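Read as drawn, the sulfide `C[S:3]Cc1ccoc1` has two groups on S3: a methyl group and a methylene group that links S3 to a furan ring. In the partner `C[CH2:6][Cl:5]`, C6 is the methylene carbon, and it carries a methyl group, two hydrogens and Cl5. The reaction as drawn is `C[S:3]Cc1ccoc1.C[CH2:6][Cl:5]>>C[S@+:3](Cc1ccoc1)[CH2:6]C.[Cl-:5]`. S3-C6 forms and C6-Cl5 breaks, and the right-hand side shows a sulfonium cation with a chloride ion. As drawn, from left to right, this step is a bimolecular alkylation of a sulfide by an alkyl halide to a sulfonium salt.

The forecaster reasoned that the two neutral partners would generate charge separation on the way to the ions. It thought that the polar medium would stabilise the transition state less than the fully formed ions, with charge there only partly developed. The barrier from the neutral complex was expected to be that of a neutral nucleophile displacing chloride from a primary alkyl halide. The forecaster judged that the groups on S3 and the methyl group on C6 would add to that barrier. The forecaster assumed that the two bond changes would be coupled in one backside displacement. It reasoned that C6-Cl5 would change before S3-C6 since chloride should be a reasonably good leaving group and neutral sulfur a weaker nucleophile than an anion. The transition state should therefore be central. The path should run in one stage through a single transition state, and it should reach the ion pair with no intermediate plateau.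

For the numbers that come next, energies are given in electronic energy at B3LYP-D3(BJ)/ma-def2-SVP (with p functions on hydrogen) in a conductor-like polarizable continuum model of acetonitrile, unless something else is named, and a barrier is counted from the complex of the two partners; the geometries were optimised in that medium too. The bond orders are of Wiberg's kind, in the IAO basis and the charges are IAO charges. Along the path attention rests on S3, C6 and Cl5, and 2% into the stretch of the path in which the bonds change, the electronic energy at B3LYP-D3(BJ)/ma-def2-SVP (with p functions on hydrogen) in a conductor-like polarizable continuum model of acetonitrile stands at 6.3 kcal/mol above the complex of the two partners; S3-C6 is 2.96 Å long (bond order 0.04), C6-Cl5 is 1.95 Å long (0.86).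

Where does the transition state lie? The transition state lies at 47% of the stretch of the path in which the bonds change. As to its character, the blind forecast that the transition state would be central holds: judged by how far the bond changes have come at the transition state, 49% on average (under 40% early, over 60% late), the transition state is central; the per cent of the stretch says where it lies on the way, which is another measure.

How high does the saddle point stand? The calculation gives a 26.3 kcal/mol barrier in electronic energy above the complex of the two partners at ωB97M-V/def2-TZVP//B3LYP-D3(BJ)/ma-def2-SVP (with p functions on hydrogen) in a conductor-like polarizable continuum model of acetonitrile. The path's own profile has a 17.8 kcal/mol barrier in electronic energy above the complex of the two partners at B3LYP-D3(BJ)/ma-def2-SVP (with p functions on hydrogen) in a conductor-like polarizable continuum model of acetonitrile. The blind forecast of 25.0 kcal/mol for the barrier in electronic energy above the complex of the two partners at B3LYP-D3(BJ)/ma-def2-SVP (with p functions on hydrogen) in a conductor-like polarizable continuum model of acetonitrile lies 7.2 kcal/mol over the calculated value.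

Bond by bond, S3-C6 is half changed at 55% of the stretch of the path in which the bonds change, and C6-Cl5 is half changed at 41% of that stretch. On the sequence of the two changes, the blind forecast that C6-Cl5 would change before S3-C6 along the path has the numbers leaning in its favour: they put C6-Cl5 ahead, though not by enough on every measure for a firm call. The forecast that the path would run in one stage holds: along the path the bonds change in one stage.

Back on the path, at C6, 98% into the stretch of the path in which the bonds change, the electronic energy at B3LYP-D3(BJ)/ma-def2-SVP (with p functions on hydrogen) in a conductor-like polarizable continuum model of acetonitrile stands at 3.2 kcal/mol above the complex of the two partners; S3-C6 is 1.97 Å long (bond order 0.89), C6-Cl5 is 2.93 Å long (0.04). At 98% of that stretch the path is not yet at its end: the energy there lies 10.6 kcal/mol above the minimum at the product end of the path. The calculation gives a -7.4 kcal/mol reaction energy in electronic energy between the minima at the two ends of the path at B3LYP-D3(BJ)/ma-def2-SVP (with p functions on hydrogen) in a conductor-like polarizable continuum model of acetonitrile.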